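`O=C[C:4]([CH:6]=[CH2:7])=[CH2:3].C1CC[C:9](=[S:2])C1`

An aldehyde group sits on C4, an inner carbon of a four-carbon chain with two conjugated double bonds, one between C3 and C4 and one between C6 and C7. C3 and C7 are the methylene ends of that chain. C3 is bonded directly to the substituted carbon, while C6, which bears one hydrogen, separates C7 from it. The second molecule holds a thiocarbonyl group in a five-membered ring. Its carbon is C9, and its sulfur, S2, bears no other group.

The reaction as drawn is `O=C[C:4]([CH:6]=[CH2:7])=[CH2:3].C1CC[C:9](=[S:2])C1>>O=C[C:4]1=[CH:6][CH2:7][S:2][C:9]2(CCCC2)[CH2:3]1`.

As drawn, from left to right, this step is a hetero-Diels-Alder reaction of a diene with a thiocarbonyl compound.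

Partner A is `[CH2:7]=[CH:6][C:4](=[CH2:3])C=O`, which bears C3, C4, C6 and C7, and partner B is `[S:2]=[C:9]1CCCC1`, which bears S2 and C9.

Two bonds form, C3-C9 and C7-S2. In the drawn product, C4-C6 rises to a double bond, while C3-C4, C6-C7 and C9-S2 each drop to a single bond. The product structure contains a new six-membered ring with sulfur in it. The ends of the chain differ, and so do the two atoms of the thiocarbonyl group. How far has each new bond come at the saddle point? Which partner gives up electrons, and how high is the barrier?

The optimised saddle point has a single imaginary frequency of 384i cm-1. Its geometry shows 2.30 Å for C3-C9 and 2.54 Å for C7-S2 at the transition state. The corresponding values in the product are C3-C9 at 1.54 Å at the product end of the path and C7-S2 at 1.85 Å. By bond order is meant the Wiberg bond order in the IAO basis, by charge the IAO charge, at B3LYP-D3(BJ)/def2-SVP. In these terms, C3-C9 has covered 34% of the way to its product bond order at the transition state, and C7-S2 has covered 32% of the way to its product bond order. C3-C9 and C7-S2 are about equally far along at the transition state. How is the motion through the saddle point shared between these two bonds? Of the stretching of the two forming bonds in the imaginary mode, C3-C9 makes up 79%. The saddle point is early, and the path runs in one stage.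

What has happened inside the chain at this point? Its three bonds show a bond order of 1.48 for C3-C4 at the transition state, a bond order of 1.27 for C4-C6 and a bond order of 1.58 for C6-C7. The thiocarbonyl group shows a bond order of 1.51 for C9-S2.

The direction of electron flow comes next. Partner A has given up 0.05 e of charge at the transition state, and partner B has taken up 0.05 e of charge at the transition state. Within the thiocarbonyl group, the carbon has 0.00 e on C9 at the reactant end of the path and -0.07 e on C9 at the transition state. Its sulfur has -0.11 e on S2 at the reactant end of the path and -0.06 e on S2 at the transition state.

That leaves the height of the barrier. Unless something else is named, barriers are counted from the separated molecules and given in electronic energy, in the gas phase, at M06-2X/def2-TZVP//B3LYP-D3(BJ)/def2-SVP. On the geometries optimised at B3LYP-D3(BJ)/def2-SVP, the saddle point's and those of the minima on both sides, the barrier in electronic energy above the separated molecules in the gas phase comes to 7.2 kcal/mol at B3LYP-D3(BJ)/def2-SVP, 10.4 kcal/mol at B3LYP-D3(BJ)/def2-TZVP, 11.9 kcal/mol at M06-2X/6-311+G(d,p), 15.6 kcal/mol at ωB97X-D/def2-TZVP and 13.3 kcal/mol at M06-2X/def2-TZVP. What does a surrounding continuum do to this barrier? At B3LYP-D3(BJ)/def2-SVP, in electronic energy, the SMD (solvation model based on density) continuum model of acetonitrile in place of the gas phase raises the barrier, counted from the separated molecules, by 1.5 kcal/mol. At B3LYP-D3(BJ)/def2-SVP, in electronic energy, the SMD (solvation model based on density) continuum model of toluene in place of the gas phase raises the barrier, counted from the separated molecules, by 1.3 kcal/mol.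

Where does the step end? The calculation gives a -41.9 kcal/mol reaction energy at M06-2X/def2-TZVP//B3LYP-D3(BJ)/def2-SVP in the gas phase, in electronic energy, between the separate, relaxed molecules of the two sides.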